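The forecaster could see the two drawn structures, `[H]/N=C/N[CH:7]=[O:2]` and `[H]/N=C/[NH+]=[C-:7][OH:2]`, and the list of bonds that change; it could see no energy, no length and no picture of the saddle point. What the drawings show is plain enough. In the reactant H7 sits on the formyl carbon C7, which is double-bonded to O2 and single-bonded to the nitrogen of the amidine part. In the product the former H7 sits on O2. So C7-H7 breaks and O2-H7 forms, while C7-O2 drops to a single bond and the bond from C7 to nitrogen rises to a double bond. C7 then carries only two neighbours and a formal negative charge, next to a nitrogen drawn with a formal positive charge. C7 and O2 are directly bonded, so the reacting atoms at the transition state form a ring of three.

The forecaster reasoned that the product, with its two-coordinate carbon, should lie well above the amide it comes from. From that it expected a transition state that would look like the product, that is, a late one. The forecaster argued that the hydrogen in so tight a ring would be poorly bonded to both C7 and O2 at once, and that this should make the barrier very large. It thought the amidine group might help the carbon a little, but that this could not change the basic cost of the three-centre arrangement. For the geometry, the forecaster expected the C7-H7 bond to be clearly stretched beyond its normal length. It expected the O2-H7 contact to be still well beyond its final length, yet that it would be the shorter of the two.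

The data set of Grambow, Pattanaik and Green reports no path followed down from this saddle point; it checked that the motion of the imaginary mode fits the bonds that change. The saddle point and the energies at B97-D3/def2-mSVP are the set's: electronic energies with zero-point energy in the gas phase, each side as the set optimised it. Ours, at B3LYP-D3(BJ)/def2-SVP on the set's geometries, are the bond orders (Wiberg, IAO basis), the IAO charges and any energy named at that level.

Take the breaking bond to begin with. The optimised structures show a C7-H7 distance of 1.11 Å in the reactant and a C7-H7 distance of 1.24 Å at the transition state. The forecast of 1.32 Å for C7-H7 came out 0.08 Å too long, which counts as a hit. On the oxygen side, the saddle point has an O2-H7 distance of 1.23 Å, set against an O2-H7 distance of 0.97 Å in the product. For this new bond, the blind forecast of 1.25 Å for O2-H7 at the transition state came out 0.02 Å too long, which counts as a hit.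

Lengths alone say only so much about how strongly the hydrogen is bound to each partner, and the bond orders speak to that. The three-membered ring holds C7-H7 with a bond order of 0.52, O2-H7 with a bond order of 0.33 and C7-O2 with a bond order of 1.58. Expressed as shares of the whole change: C7-H7 stands at 42% of its change in bond order, and O2-H7 stands at 34% of its change in bond order. The motion at the saddle point carries a single imaginary frequency of 1804i cm-1.

Now the energies. The computed step has a 43.2 kcal/mol reaction energy. The way back costs a 30.4 kcal/mol reverse barrier above the product. In the forward direction the calculation finds a barrier above the reactant that comes to 73.6 kcal/mol. The blind forecast of 72.0 kcal/mol for the barrier came out 1.6 kcal/mol too low, which counts as a hit.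

That leaves the look of the transition state. The two forming and breaking bonds have made 38% of their change in bond order on average at the transition state. As to where the saddle point stands between the two sides, the blind forecast that the transition state would be late does not hold: the transition state is early.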